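The two partners can be read directly from their drawings. In the nitrile oxide `[O-:9][N+:1]#[C:2]C(F)(F)F` the carbon C2 carries a trifluoromethyl group and is bonded to N1, which in turn bears the oxygen O9. In the alkene `[CH2:7]=[C:4](Cl)C(=O)OC` the two reacting carbons differ: C4 bears a chlorine and an ester group, while C7 is a bare methylene end. C2 and O9 are the two ends that can bond, and C4 and C7 are the two carbons that can take them up, which leaves two ways of pairing them.

On the path named substituted carbon at oxygen, C2-C7 and O9-C4 form and give `COC(=O)[C@@:4]1(Cl)[CH2:7][C:2](C(F)(F)F)=[N:1][O:9]1`. On the path named substituted carbon at carbon, C2-C4 and O9-C7 form and give `COC(=O)[C@@:4]1(Cl)[CH2:7][O:9][N:1]=[C:2]1C(F)(F)F`. Each product holds a five-membered ring, and in each C4-C7 drops to a single bond and N1-C2 drops from a triple to a double bond.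

The forecaster reasoned that the bond to C4 would have to form against the chlorine and the ester group. It expected that on the carbon path C2 and its trifluoromethyl group would be pushed against those two substituents. The small oxygen end O9 should sit over C4 on the other path, and the forecaster thought that C2 would approach the open methylene C7 there. The forecaster argued that the acceptor lobe of the alkene would be larger on C7 and that the carbon end of the dipole would prefer to bond there. The forecaster expected that the substituted carbon at oxygen path would have the lower barrier, and it guessed a size for the gap between the two.

Energies are given in electronic energy at ωB97M-V/def2-TZVP//B3LYP-D3(BJ)/def2-SVP in the gas phase, unless something else is named, and a barrier is counted from the separated molecules. The blind forecast that the substituted carbon at oxygen path would have the lower barrier holds: the barrier in electronic energy above the separated molecules at ωB97M-V/def2-TZVP//B3LYP-D3(BJ)/def2-SVP in the gas phase on the substituted carbon at oxygen path, 9.9 kcal/mol, is lower than that on the substituted carbon at carbon path, 13.1 kcal/mol. On the size of the gap, the blind forecast of 4.0 kcal/mol for the gap by which the substituted carbon at oxygen path would lie below the other, both barriers taken in electronic energy above the separated molecules at ωB97M-V/def2-TZVP//B3LYP-D3(BJ)/def2-SVP in the gas phase, came out 0.8 kcal/mol too large, which counts as a hit. Set side by side, the substituted carbon at oxygen path is favoured over the substituted carbon at carbon path, of the paths computed, and the barrier in electronic energy above the separated molecules at ωB97M-V/def2-TZVP//B3LYP-D3(BJ)/def2-SVP in the gas phase of the substituted carbon at oxygen path lies 3.2 kcal/mol below that of the substituted carbon at carbon path.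

What do the two transition states look like? At each, the reacting atoms form a ring of five atoms, and in both the ester carbonyl group is s-cis to the reacting C4-C7 double bond. For the bonds and atoms discussed next, charges are IAO charges and bond orders are Wiberg bond orders in the IAO basis, at B3LYP-D3(BJ)/def2-SVP. Where on the path do these structures stand? The transition state is early in both paths. Taking the oxygen path, the two forming bonds have made 23% of their change in bond order on average at the transition state of the substituted carbon at oxygen path, and at the transition state of the substituted carbon at oxygen path, C2-C7 is further along than O9-C4. On the carbon path, the two forming bonds have made 29% of their change in bond order on average at the transition state of the substituted carbon at carbon path, and at the transition state of the substituted carbon at carbon path, O9-C7 and C2-C4 are about equally far along. How evenly do the two new bonds grow on each path? The synchronicity at the transition state of the substituted carbon at carbon path, 0.99, is larger than that at the transition state of the substituted carbon at oxygen path, 0.62.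

Turning to the charges, the two paths are about the same in the charge on C2 and the charge on O9, all at the transition state. The alkene carbons remain. At C7 the two structures carry a charge of -0.27 e on C7 at the transition state of the substituted carbon at oxygen path and a charge of -0.22 e on C7 at the transition state of the substituted carbon at carbon path. At C4 they carry a charge of -0.05 e on C4 at the transition state of the substituted carbon at oxygen path and a charge of -0.08 e on C4 at the transition state of the substituted carbon at carbon path.

Two comparisons close the case. For the products, the reaction energy in electronic energy between the separate, relaxed molecules of the two sides at ωB97M-V/def2-TZVP//B3LYP-D3(BJ)/def2-SVP in the gas phase on the substituted carbon at carbon path, -50.1 kcal/mol, is higher than that on the substituted carbon at oxygen path, -55.2 kcal/mol. For the barriers once again, the barrier in electronic energy above the separated molecules at B3LYP-D3(BJ)/def2-SVP in the gas phase on the substituted carbon at oxygen path, 4.3 kcal/mol, is lower than that on the substituted carbon at carbon path, 8.1 kcal/mol.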